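I read the drawing before anything else. The reaction is `CO[c:4]1[cH:6][cH:7]o[cH:8]1.C1CC([CH:2]=[O:9])C1>>CO[C:4]1=[CH:6][C@@H:7]2O[C@H:8]1[O:9][C@H:2]2C1CCC1`. The ring partner is `CO[c:4]1[cH:6][cH:7]o[cH:8]1`. Its methoxy group sits on C4, and C4 is bonded to C8, one of the reacting carbons. The aldehyde here is `[O:9]=[CH:2]C1CCC1`, with a cyclobutyl group on C2, the carbonyl carbon. The second reaction is `CO[c:4]1[cH:6][cH:7]o[cH:8]1.FC(F)[CH:2]=[O:9]>>CO[C:4]1=[CH:6][C@@H:7]2O[C@H:8]1[O:9][C@H:2]2C(F)F`, and its aldehyde is `[O:9]=[CH:2]C(F)F`. One thing differs: a difluoromethyl group stands on C2 in place of the cyclobutyl group. I note that the change sits directly on a reacting atom. Two bonds must form, C7-C2 and C8-O9. C2-O9 drops to a single bond, and C6-C4 gains double-bond character.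

Before any number, I turn to a forecaster who saw the structures alone. The forecaster reasoned that electrons would flow from the ring partner into the empty carbonyl orbital. The forecaster argued that a more electrophilic C2 should mean a lower barrier. The cyclobutyl group was thought to release electrons mildly. The forecaster expected the two fluorines to drain density from the carbonyl and lower its empty orbital. The forecaster concluded that the difluoromethyl member would have the lower barrier and guessed a size for the gap.

Now the energies. The level is ωB97M-V/def2-TZVP//B3LYP-D3(BJ)/def2-SVP in the gas phase, the energies are given in electronic energy and a barrier is counted from the separated molecules, unless something else is named. The blind forecast that the difluoromethyl member would have the lower barrier holds: the barrier in electronic energy above the separated molecules at ωB97M-V/def2-TZVP//B3LYP-D3(BJ)/def2-SVP in the gas phase for the difluoromethyl member, 17.3 kcal/mol, is lower than that for the cyclobutyl member, 24.7 kcal/mol. On the size of the gap, the blind forecast of 5.0 kcal/mol for the gap by which the difluoromethyl member would lie below the other, both barriers taken in electronic energy above the separated molecules at ωB97M-V/def2-TZVP//B3LYP-D3(BJ)/def2-SVP in the gas phase, came out 2.4 kcal/mol too small. I commit to the difference itself: the barrier in electronic energy above the separated molecules at ωB97M-V/def2-TZVP//B3LYP-D3(BJ)/def2-SVP in the gas phase of the cyclobutyl member lies 7.4 kcal/mol above that of the difluoromethyl member.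

Now I look inside each transition state. Both reactions are exo, with six reacting atoms in the ring. The bond orders are of Wiberg's kind, in the IAO basis and the charges are IAO charges, at B3LYP-D3(BJ)/def2-SVP. My first question is the bond that closes on the changed carbon, set against its partner bond. C7-C2 is further along than C8-O9 at the transition state of the cyclobutyl member. Turning to the other member, at the transition state of the difluoromethyl member, C8-O9 is less advanced than C7-C2.

The changed group sits on C2, and I want that atom's charge next. The charge on C2 at the transition state of the difluoromethyl member, 0.09 e, is more negative than that at the transition state of the cyclobutyl member, 0.13 e. I check the remaining atoms and the overall progress. The two members are about the same in the mean share of their change in bond order that the two forming bonds have made, the charge on C7, the charge on C8, the charge on O9 and the synchronicity, all at the transition state. Where along the path does each saddle point stand? The transition state is central in both members.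

Where does each step end? The reaction energy in electronic energy between the separate, relaxed molecules of the two sides at ωB97M-V/def2-TZVP//B3LYP-D3(BJ)/def2-SVP in the gas phase for the cyclobutyl member, -4.4 kcal/mol, is higher than that for the difluoromethyl member, -11.2 kcal/mol.

I take one last look at the barriers, on the geometry's own footing. The barrier in electronic energy above the separated molecules at B3LYP-D3(BJ)/def2-SVP in the gas phase for the cyclobutyl member, 22.9 kcal/mol, is higher than that for the difluoromethyl member, 14.6 kcal/mol.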